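The bonds to break in `c1cncc([C:7]2=[CH:5][C@H:6]3O[C@@H:2]2[CH:3]=[CH:9]3)c1>>[CH:9]#[CH:3].c1cncc(-[c:7]2[cH:2]o[cH:6][cH:5]2)c1` are C2-C3 and C6-C9. As drawn, from left to right, this step is a retro-Diels-Alder loss of an alkyne from a 7-oxanorbornadiene to a furan.

What is the molecule on the left? `[CH:9]1=[CH:3][C@H:2]2O[C@@H:6]1[CH:5]=[C:7]2c1cccnc1` is a bicycle whose bridgeheads, C2 and C6, each carry one hydrogen and share the ring oxygen as a one-atom bridge. Two two-carbon bridges also link them. One is the C3 and C9 pair, with C3 on C2 and C9 on C6. The other is the C7 and C5 pair, with C7 on C2 and C5 on C6. Each pair is joined by a double bond.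

What stands on the reacting atoms? C7 bears a pyridine ring, bonded through the ring carbon meta to the nitrogen. C5, C3 and C9 each bear one hydrogen.

What comes away? The C3 and C9 pair leaves as ethyne, `[CH:9]#[CH:3]`, and C9-C3 is its triple bond.

Which bonds are new? The product side pairs up no atoms that were apart on the left, and the new bonds are new in order alone. The other product, `c1cncc(-[c:7]2[cH:5][cH:6]o[cH:2]2)c1`, is a furan with five ring atoms: C2, C7, C5, C6 and the oxygen. Its pyridine ring stands on C7. Drawn with alternating bonds, C2-C7 rises to a double bond, C5-C6 rises to a double bond, and C7-C5 drops to a single bond.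

Both levels are run on one set of geometries, from B3LYP-D3(BJ)/def2-SVP; a reaction energy is the difference between the separate, relaxed molecules of the two sides; the comparison is of electronic energies in the gas phase. At M06-2X/def2-TZVP this step's reaction energy is 12.5 kcal/mol; at ωB97M-V/def2-TZVP it is 16.3 kcal/mol: a shift of +3.8 kcal/mol. Among the 242 steps counted for this class, the median shift is +4.5 kcal/mol, with eight of ten between +3.7 kcal/mol and +5.5 kcal/mol; this step is among those counted and lies inside that span. For a further step of this class, the reaction energy at ωB97M-V/def2-TZVP is estimated as the one at M06-2X/def2-TZVP plus 4.5 kcal/mol, usually to within 1.0 kcal/mol (how far the span above reaches from its median); what the margin covers is the shift's spread among the counted steps, not the error of either level. On this step: 12.5 kcal/mol plus 4.5 kcal/mol gives 17.0 kcal/mol; the calculation at ωB97M-V/def2-TZVP has 16.3 kcal/mol; 0.7 kcal/mol apart, inside the margin.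

How often such an estimate holds was counted on some computed cases of the class; for further cases it may hold less often.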